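`N#Cc1ccc([C:2]2=[CH:6][CH2:3][N:5]=[N:7][CH2:9]2)cc1`

Read the drawing from the outside in: a phenyl ring with a cyano group para to its point of attachment sits on C2, and C2 is one end of the ring's carbon-carbon double bond to C6: `N#Cc1ccc([C:2]2=[CH:6][CH2:3][N:5]=[N:7][CH2:9]2)cc1>>N#Cc1ccc([C:2]([CH:6]=[CH2:3])=[CH2:9])cc1.[N:5]#[N:7]`. As drawn, from left to right, this step is a retro-Diels-Alder loss of dinitrogen from a 3,6-dihydropyridazine to a diene.

The reactant `N#Cc1ccc([C:2]2=[CH:6][CH2:3][N:5]=[N:7][CH2:9]2)cc1` has a six-membered ring of four carbons and two nitrogens, running C2, C6, C3, N5, N7, C9 and back to C2. C2 bears the cyanophenyl group and no hydrogen. C6, the other end of the ring's alkene, bears one hydrogen. C3 and C9 are the two methylene groups of the ring: C3 stands between C6 and N5, and C9 stands between C2 and N7. N5 and N7 are joined by a double bond, and neither bears a hydrogen or a substituent. Each nitrogen therefore has one methylene carbon as its ring neighbour.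

Two bonds break, C3-N5 and C9-N7, and these are the two links between carbon and nitrogen in the ring. N7-N5 rises to a triple bond, and the two nitrogens leave as dinitrogen. On the carbon side, C3-C6 rises to a double bond, C2-C9 rises to a double bond, and C6-C2 drops to a single bond. No hydrogen moves, and none of the bonds of the cyano group or the benzene ring changes. The new organic product `[CH2:3]=[CH:6][C:2](=[CH2:9])c1ccc(C#N)cc1` is an open-chain diene with methylene ends at C3 and C9, and C2, an inner carbon of that diene, keeps the cyanophenyl group.

Counted from the reactant at its lowest located minimum: electronic energies, gas phase, geometries from B3LYP-D3(BJ)/def2-SVP throughout. From B3LYP/def2-SVP to B3LYP-D3(BJ)/def2-SVP this step's barrier goes from 9.8 kcal/mol to 9.7 kcal/mol: by -0.1 kcal/mol. Over 326 steps of the class, computed alike, that change has a median of -0.2 kcal/mol; its middle eight tenths run from -0.8 kcal/mol to +0.4 kcal/mol: this step lies inside that span. The class's median move, -0.2 kcal/mol, is small: what counts on a next step of this class computed alike is the allowance: the barrier at B3LYP/def2-SVP with the median added came within 0.6 kcal/mol of the barrier at B3LYP-D3(BJ)/def2-SVP in eight of ten or more of these steps. For this step too the sum came within the allowance: 9.6 kcal/mol, 0.1 kcal/mol from its barrier at B3LYP-D3(BJ)/def2-SVP.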